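Start with the rings: a cyclopropane is fused along a shared bond to a cyclohexane, and the fusion carbon without hydrogen carries a benzene ring with a nitrile. Another benzene ring, with chlorine and fluorine on it, sits at the far end of a urea, and a piperidine hangs from the urea nitrogen on a methylene. Here is the whole molecule: `N#Cc1cccc([C@]23CC[C@@H](N(C(=O)Nc4ccc(F)c(Cl)c4)[CH2:7][C@H:5]4[CH2:1][N:9]([S:8](=O)(=O)[CH3:4])[CH2:2][CH2:6][CH2:3]4)C[C@H]2C3)c1`. Both geometries and energies were taken from OrbMol v2, which is a neural network potential. The urea nitrogen is bonded to a cyclohexane carbon and to C7, and C7 leads on to C5 of the piperidine. The ring we care about runs C5-C1-N9-C2-C6-C3 and returns to C5. C5 is its only branched carbon, and C1, C2, C3 and C6 are plain methylenes. N9 carries S8, the sulfur of a methanesulfonyl group, with C4 as its methyl. All the rest of the molecule rides on C7, outside the moving ring. The step is a piperidine ring leaving its chair. The drawing leaves several things open. Which way does C7 point from C5 at the start? What shape does the ring reach at the far end? How deep does the pucker go? What happens to the geometry at N9, and does the sulfonyl group sit still on it? What does the climb cost? In the chair, C7 on C5 is equatorial. The ring starts as a chair and ends as a twist-boat. The ring's puckering amplitude moves from 0.55 Å through 0.60 Å at the top to 0.78 Å. The total of the bond angles around N9 moves from about 350° through 348° at the top to about 345°. A turn about S8-N9 comes with the motion. The zero is the first minimum, with gas-phase electronic energy, unless said otherwise. This step has an 11.5 kcal/mol barrier in electronic energy. The path was traced from a single starting conformer. For the climb we also have 11.7 kcal/mol as the free energy of activation at 298 K (Grimme's treatment of low modes). The potential was built to copy ωB97M-V with def2-TZVPD. The end lies 5.8 kcal/mol above the start in electronic energy. In free energy at 298 K, end minus start is 6.1 kcal/mol. That leaves 5.7 kcal/mol in electronic energy for the reverse step. This is the first leg of a ring inversion; the way on to the other chair was not computed.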